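`C[C:6]#[N+:7][CH2-:5].COC(=O)C[C:2](C)=[CH2:8]>>COC(=O)C[C@@:2]1(C)[C:6](C)=[N:7][CH2:5][CH2:8]1`

`C[C:6]#[N+:7][CH2-:5].CCC(=O)[C:2](C)=[CH2:8]>>CCC(=O)[C@@:2]1(C)[C:6](C)=[N:7][CH2:5][CH2:8]1`

The pair shown is made of two reactions of a single class: each time, from left to right as drawn, a 1,3-dipolar cycloaddition of a nitrile ylide to an alkene.

One group is swapped between the two alkenes, and it stands on C2: a (methoxycarbonyl)methyl group in the (methoxycarbonyl)methyl member, a propanoyl group in the propanoyl member. The (methoxycarbonyl)methyl group is bonded to C2 through a methylene carbon, and that methylene carbon carries the methyl ester. The propanoyl group is bonded to C2 through its ketone carbonyl carbon, and that carbon carries an ethyl group. The left-hand side of each reaction holds two molecules. One is the nitrile ylide, the same in both reactions, a chain of C6, N7 and C5 with a methyl group on C6, the formal positive charge on N7 and the formal negative charge on C5. The other is the alkene, with C2 double-bonded to the methylene end C8. The right-hand side holds one molecule, a five-membered ring with one nitrogen in it. The new bonds are C6-C2 and C5-C8. C2-C8 drops to a single bond, the carbon-nitrogen triple bond of the ylide stands as a carbon-nitrogen double bond in the ring, and both formal charges are gone. The changed group therefore sits directly on an atom whose bonds change, on both sides: on the left C2 is an alkene carbon, on the right a ring carbon.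

One definition serves both members: right-hand side less left-hand side, taken between the separate, relaxed molecules of the two sides; at neither level is a structure relaxed again: reactants and products stand as optimised at B3LYP-D3(BJ)/def2-SVP; what is compared throughout is the electronic reaction energy in the gas phase; reaction energies are ranked with their signs, the more negative being the lower, and not ranked at 1.0 kcal/mol or less apart.

The reaction energies at B3LYP-D3(BJ)/def2-SVP are -71.1 kcal/mol (the (methoxycarbonyl)methyl member) and -68.7 kcal/mol (the propanoyl member); the (methoxycarbonyl)methyl member's reaction energy is the lower of the two, by 2.4 kcal/mol.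

At B3LYP-D3(BJ)/def2-TZVP the reaction energy of the (methoxycarbonyl)methyl member is -65.1 kcal/mol and that of the propanoyl member -63.7 kcal/mol; the difference comes to 1.4 kcal/mol, and the lower value belongs to the (methoxycarbonyl)methyl member.

The difference, the propanoyl member's reaction energy less the (methoxycarbonyl)methyl member's, is itself a reaction energy: that of a formal exchange, the propanoyl member's reaction run forwards and the (methoxycarbonyl)methyl member's run backwards.

From B3LYP-D3(BJ)/def2-SVP to B3LYP-D3(BJ)/def2-TZVP, +6.0 kcal/mol is the shift of the (methoxycarbonyl)methyl member's reaction energy and +5.0 kcal/mol that of the propanoyl member's: the difference goes from +2.4 kcal/mol to +1.4 kcal/mol, a change of 1.0 kcal/mol.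

The count for this class covers 328 pairs built from 315 reactions: by size, reaction energies shift by 5.0 kcal/mol in the median and differences change by 0.5 kcal/mol; eight in ten differences change by no more than 1.1 kcal/mol; ranking is possible at B3LYP-D3(BJ)/def2-SVP for 225 pairs: at B3LYP-D3(BJ)/def2-TZVP the ranking comes out the same in 195, opposite in none, too close to call in 30; this pair is one of the pairs counted for the class.

For a pair of the class that was not counted, carry the difference at B3LYP-D3(BJ)/def2-SVP over unchanged; eight times out of ten the difference at B3LYP-D3(BJ)/def2-TZVP lies within 1.1 kcal/mol of that; the ranking is kept in 195 of 225 ranked pairs; a difference changes by 0.5 kcal/mol in the median, a reaction energy on its own shifts by 5.0 kcal/mol: at least twice as much; what is measured is the change of level, not the error of either level.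

The rule, applied to this pair, misses by 1.0 kcal/mol, within the 1.1 kcal/mol allowed; the ranking is the same both times: the (methoxycarbonyl)methyl member lies lower at B3LYP-D3(BJ)/def2-SVP and at B3LYP-D3(BJ)/def2-TZVP.

How often such an estimate holds was counted on some computed cases of the class; for further cases it may hold less often.

On the same geometries the more reliable ωB97M-V/def2-TZVP gives reaction energies of -77.1 kcal/mol for the (methoxycarbonyl)methyl member and -75.8 kcal/mol for the propanoyl member.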